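`FC(F)(F)c1ccc([N:3]=[N+:7]=[N-:2])cc1.C/[CH:1]=[CH:6]/[N+](=O)[O-]>>C[C@H:1]1[N:2]=[N:7][N:3](c2ccc(C(F)(F)F)cc2)[C@@H:6]1[N+](=O)[O-]`

`C[Si](C)(C)[N:3]=[N+:7]=[N-:2].C/[CH:1]=[CH:6]/[N+](=O)[O-]>>C[Si](C)(C)[N:3]1[N:7]=[N:2][C@H:1](C)[C@H:6]1[N+](=O)[O-]`

The pair shown is made of two reactions of a single class: each time, from left to right as drawn, a 1,3-dipolar cycloaddition of an azide to an alkene.

The single change between the two structures stands on N3: the 4-(trifluoromethyl)phenyl member carries a 4-(trifluoromethyl)phenyl group there, the trimethylsilyl member a trimethylsilyl group. The left-hand side of each reaction holds two molecules. One is the azide, an open chain of three nitrogen atoms: N3 at the end that bears the varied group, N7 in the middle with a formal positive charge, and N2 at the free end with a formal negative charge. The other, the same in both members, is an alkene with a double bond C6-C1, a methyl group on C1 and a nitro group on C6. The right-hand side of each reaction holds one molecule, with a ring of five atoms: C1, N2, N7, N3 and C6. Two bonds are new there: N3-C6 forms and N2-C1 forms. N3-N7 drops to a single bond, and C6-C1 drops to a single bond. No pair of atoms bonded on the left-hand side stands unbonded on the right-hand side. The varied group sits directly on N3, an atom whose bonds change: at the end of the open chain on the left-hand side, and in the ring on the right-hand side, where N3 is bonded to N7 and C6. In the 4-(trifluoromethyl)phenyl member, a carbon of the benzene ring is bonded to N3, and the trifluoromethyl group stands on the ring carbon opposite it. In the trimethylsilyl member, silicon is bonded to N3 and bears the three methyl groups.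

Reaction energies are ranked with their signs, the more negative being the lower, and not ranked at 1.0 kcal/mol or less apart; a reaction energy is, for both members, the difference between the separate, relaxed molecules of the two sides, left-hand side subtracted from right-hand side; in the solvent model no structure is relaxed again: reactants and products stand as optimised in the gas phase; the four reaction energies are electronic energies, computed at B3LYP-D3(BJ)/def2-SVP. The 4-(trifluoromethyl)phenyl member has a reaction energy of -27.7 kcal/mol in the gas phase, the trimethylsilyl member one of -25.4 kcal/mol; the difference comes to 2.3 kcal/mol, and the lower value belongs to the 4-(trifluoromethyl)phenyl member. The 4-(trifluoromethyl)phenyl member's reaction energy in a conductor-like polarizable continuum model of toluene amounts to -27.6 kcal/mol, the trimethylsilyl member's to -24.7 kcal/mol: a difference of 2.9 kcal/mol, and the 4-(trifluoromethyl)phenyl member lies lower. The trimethylsilyl member's reaction energy less the 4-(trifluoromethyl)phenyl member's equals the energy of an exchange on paper, in which the trimethylsilyl member's reaction runs forwards and the 4-(trifluoromethyl)phenyl member's backwards. Putting the conductor-like model of toluene in place of the gas phase shifts the 4-(trifluoromethyl)phenyl member's reaction energy by +0.1 kcal/mol and the trimethylsilyl member's by +0.7 kcal/mol; that takes the difference from +2.3 kcal/mol to +2.9 kcal/mol: a change of 0.6 kcal/mol. For 837 counted pairs from 758 reactions of the class, the median shift of a reaction energy is 0.5 kcal/mol in size, the median change of a difference 0.3 kcal/mol; eight in ten differences change by 0.7 kcal/mol or less; 574 pairs can be ranked in the gas phase, and in the conductor-like model of toluene the ranking is unchanged in 541, reversed in none and lost, as too close, in 33; this pair was itself counted for the class. For a pair of the class that was not counted, the difference in the conductor-like model of toluene can be put equal to the one in the gas phase, a rule that is off by 0.7 kcal/mol or less eight times out of ten; the ranking is kept in 541 of 574 ranked pairs; a difference changes by 0.3 kcal/mol in the median, a reaction energy on its own shifts by 0.5 kcal/mol: more, though not twice as much; whether the continuum model is right in itself, these counts do not say. For this pair the rule is off by 0.6 kcal/mol, a miss within the 0.7 kcal/mol that covers eight pairs in ten; in the gas phase as in the conductor-like model of toluene, the lower reaction energy belongs to the 4-(trifluoromethyl)phenyl member.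

How often such an estimate holds was counted on some computed cases of the class; for further cases it may hold less often.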